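Here is what the forecaster sees on the board: `Fc1c(F)c(F)c([N:9]=[N+:3]=[N-:8])c(F)c1F.CC(=O)O[CH:5]=[CH2:6]>>CC(=O)O[C@H:5]1[N:9](c2c(F)c(F)c(F)c(F)c2F)[N:3]=[N:8][CH2:6]1`. Its first thought would be that the fluorinated aryl ring should draw electrons from the azide, and that the oxygen on the alkene should raise the alkene's filled orbital. The forecaster pictured the azide as a better electrophile for that reason.

The step drawn here, read from left to right, is a 1,3-dipolar cycloaddition of an azide to an alkene. Partner A is `[N-:8]=[N+:3]=[N:9]c1c(F)c(F)c(F)c(F)c1F`, which bears N3, N8 and N9, and partner B is `[CH2:6]=[CH:5]OC(C)=O`, which bears C5 and C6.

Let us read the drawing slowly, atom by atom, before we go on with the forecaster. N9 carries the aryl ring and is joined to N3, and N3 is joined to the terminal nitrogen N8. The alkene runs from C5, which bears the acetate oxygen, to the methylene end C6. Two bonds form, N9-C5 and N8-C6, and a ring of five atoms closes. C5-C6 and N9-N3 each drop to a single bond.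

Now back to the reasoning from the structures. The forecaster thought that a single step would build the ring, with the two new bonds developing unequally. The forecaster reasoned that the pairing of N8 with C6 should dominate, since the alkene's filled orbital would have its largest coefficient on C6 and the azide's empty orbital its largest on N8. That pairing should carry most of the charge transfer, so N8-C6 should be the shorter and more developed bond at the transition state. N9-C5 should stay longer because positive charge building at C5 would be stabilised by the ester oxygen. The forecaster assumed that distortion of the azide would be the main cost in the barrier. The forecaster concluded that the transition state would be early, given the long forming distances.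

We leave the expectations there and turn to the computed structure, one question at a time. How long are the two new bonds at the top of the path? The optimised saddle point has N9-C5 at 2.20 Å at the transition state. The forecast of 2.35 Å for N9-C5 proved 0.15 Å too long, which counts as a hit. Across the ring we find N8-C6 at 2.08 Å. The forecast of 2.05 Å for N8-C6 proved 0.03 Å too short, which counts as a hit. For scale, the ring closes with N9-C5 at 1.45 Å at the product end of the path and N8-C6 at 1.48 Å.

What does the motion over the pass look like? The saddle point carries a single imaginary frequency of 399i cm-1. Of the stretching of the two forming bonds in the imaginary mode, N9-C5 makes up 39%, and of the stretching of the two forming bonds in the imaginary mode, N8-C6 makes up 61%. Tracing the path from both sides, along the path the bonds change in one stage.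

We need a yardstick for the bonds next, and charges are IAO charges and bond orders are Wiberg bond orders in the IAO basis, at B3LYP-D3(BJ)/def2-SVP. The new bonds stand with an N9-C5 bond order of 0.28 at the transition state and an N8-C6 bond order of 0.40. In the framework of the old bonds the same structure has an N9-N3 bond order of 1.34, a C5-C6 bond order of 1.50 and an N8-N3 bond order of 2.11. On the scale from start to finish, N9-C5 stands at 29% of its change in bond order, and N8-C6 stands at 40% of its change in bond order. On average the two forming bonds stand at 35% of their change in bond order. The blind forecast that the transition state would be early holds: this is an early transition state.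

What do the frontier orbitals of the two separate molecules look like? The calculation has the LUMO of partner A at -1.8 eV at B3LYP-D3(BJ)/def2-SVP and the HOMO of partner B at -7.0 eV at B3LYP-D3(BJ)/def2-SVP. The gap from the HOMO of partner B to the LUMO of partner A at B3LYP-D3(BJ)/def2-SVP, 5.2 eV, is smaller than the gap from the HOMO of partner A to the LUMO of partner B at B3LYP-D3(BJ)/def2-SVP, 6.5 eV. And how much charge passes between the two molecules at the top? Counting it molecule by molecule, partner A has taken up 0.10 e of charge at the transition state, and partner B has given up 0.10 e of charge at the transition state.

That leaves the energy, and we fix our ground rules before we write anything down: here the level is ωB97M-V/def2-TZVP//B3LYP-D3(BJ)/def2-SVP in the gas phase, energies are told in electronic energy and a barrier is measured from the separated molecules, save where something else is named. How far down does the product lie? Across the whole step the calculation has a reaction energy of -36.3 kcal/mol at ωB97M-V/def2-TZVP//B3LYP-D3(BJ)/def2-SVP in the gas phase, in electronic energy, between the separate, relaxed molecules of the two sides. And how high is the pass? In the calculation, keeping the structures of the saddle point and of the minima on both sides as B3LYP-D3(BJ)/def2-SVP gave them, the barrier in electronic energy above the separated molecules in the gas phase is 8.6 kcal/mol at B3LYP-D3(BJ)/def2-SVP, 13.6 kcal/mol at M06-2X/6-311+G(d,p), 12.1 kcal/mol at M06-2X/6-31G(d), 14.0 kcal/mol at ωB97X-D/6-311+G(d,p) and 15.0 kcal/mol at ωB97M-V/def2-TZVP. The blind forecast of 16.0 kcal/mol for the barrier in electronic energy above the separated molecules at ωB97M-V/def2-TZVP//B3LYP-D3(BJ)/def2-SVP in the gas phase proved 1.0 kcal/mol too high, which counts as a hit.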